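Hydroxymethyl member: `C[C:5](CO)=[CH2:2].Clc1ccc([C:10](=[O:7])[O:1][OH:4])cc1>>C[C@:5]1(CO)[CH2:2][O:4]1.Clc1ccc([C:10]([OH:7])=[O:1])cc1`

Methyl member: `C[C:5](C)=[CH2:2].Clc1ccc([C:10](=[O:7])[O:1][OH:4])cc1>>C[C:5]1(C)[CH2:2][O:4]1.Clc1ccc([C:10]([OH:7])=[O:1])cc1`

The two reactions shown share their class: either one, taken from left to right as drawn, is an epoxidation of an alkene by a peracid (the Prilezhaev reaction).

The single change between the two structures is one group on C5: hydroxymethyl in the hydroxymethyl member, methyl in the methyl member. On the left-hand side of each reaction stand an alkene and a peracid. The alkene has a methylene end, C2, double-bonded to C5, and C5 also bears a methyl group beside the changed group. The peracid is an aryl ring with a chlorine para to C10; C10 carries the carbonyl oxygen O7 and also O1, O1 is bonded to O4, and O4 bears H4. On the right-hand side stand an epoxide and a carboxylic acid. The epoxide is a three-membered ring of C2, C5 and O4. The acid has O1 as its carbonyl oxygen and the former H4 on O7. Both reactions change the same bonds. C2-O4, C5-O4 and H4-O7 are new on the right-hand side. O4-H4 and O4-O1 are gone. C2-C5 drops to a single bond, O1-C10 rises to a double bond, and C10-O7 drops to a single bond. The changed group stands directly on C5, an atom whose bonds change, on both sides: on an alkene carbon at the left, on a ring carbon at the right. In the hydroxymethyl member, the hydroxyl oxygen of that group lies two bonds from C5, outside the ring.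

Lower means further towards the negative; at 1.0 kcal/mol or less apart, two reaction energies are too close to call; a reaction energy is, for both members, the difference between the separate, relaxed molecules of the two sides, left-hand side subtracted from right-hand side; the four reaction energies are electronic energies, computed for the gas phase; the same structures, those optimised at B3LYP-D3(BJ)/def2-SVP, are used at both levels.

For the reaction energy at B3LYP-D3(BJ)/def2-SVP the calculation returns -53.0 kcal/mol for the hydroxymethyl member and -50.0 kcal/mol for the methyl member: a difference of 3.0 kcal/mol, and the hydroxymethyl member lies lower.

The hydroxymethyl member has a reaction energy of -49.4 kcal/mol at B3LYP-D3(BJ)/def2-TZVP, the methyl member one of -47.3 kcal/mol; the two differ by 2.1 kcal/mol, with the hydroxymethyl member the lower.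

The difference, the methyl member's reaction energy less the hydroxymethyl member's, is what a formal exchange would cost or give: the methyl member's reaction forwards together with the hydroxymethyl member's backwards.

From B3LYP-D3(BJ)/def2-SVP to B3LYP-D3(BJ)/def2-TZVP, +3.6 kcal/mol is the shift of the hydroxymethyl member's reaction energy and +2.7 kcal/mol that of the methyl member's; the difference was +3.0 kcal/mol and becomes +2.1 kcal/mol: a change of 0.9 kcal/mol.

For 756 counted pairs from 492 reactions of the class, 0.2 kcal/mol is the median size of a difference's change, 2.8 kcal/mol that of a reaction energy's shift; in eight pairs out of ten the change is 0.5 kcal/mol or less; of 418 pairs with a lower member at B3LYP-D3(BJ)/def2-SVP, that member is still the lower at B3LYP-D3(BJ)/def2-TZVP in 401, the other one in none, and the call is too close in 17; this pair was itself counted for the class.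

If a further pair from the class is to be judged, estimate the difference at B3LYP-D3(BJ)/def2-TZVP by the one at B3LYP-D3(BJ)/def2-SVP; eight times out of ten the two lie within 0.5 kcal/mol; the lower member stays the lower in 401 of 418 pairs that can be ranked; a difference changes by 0.2 kcal/mol in the median, a reaction energy on its own shifts by 2.8 kcal/mol: at least twice as much; what is measured is the change of level, not the error of either level.

For this pair the rule is off by 0.9 kcal/mol, a miss outside the 0.5 kcal/mol that covers eight pairs in ten; the hydroxymethyl member stays the lower member, at B3LYP-D3(BJ)/def2-SVP and at B3LYP-D3(BJ)/def2-TZVP.

How often such an estimate holds was counted on some computed cases of the class; for further cases it may hold less often.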